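`C/[CH:3]=[S+:5]/[O-:1].O=C(c1ccco1)[CH:7]=[CH2:6]>>C[C@H:3]1[S:5][O:1][C@H:7](C(=O)c2ccco2)[CH2:6]1`

`C/[CH:3]=[S+:5]/[O-:1].CC(C)C(=O)[CH:7]=[CH2:6]>>CC(C)C(=O)[C@H:7]1[O:1][S:5][C@H:3](C)[CH2:6]1`

Read from left to right, both reactions drawn here are of one class: each is a 1,3-dipolar cycloaddition of a sulfine (a thiocarbonyl oxide) to an alkene.

The single change between the two structures is the group on the carbonyl carbon of the alkene: a furan ring in the 2-furyl member, an isopropyl group in the isopropyl member. The sulfine is the same molecule in both: C3 carries a methyl group and a hydrogen and is doubly bonded to S5, which bears the formal positive charge, and S5 is bonded to O1, which bears the formal negative charge. The alkene in each member is a vinyl ketone, with the terminal methylene carbon C6 doubly bonded to C7 and C7 bonded to the carbonyl carbon. In both reactions two bonds form, C3-C6 and O1-C7. No bond breaks; C3-S5 drops to a single bond and C6-C7 drops to a single bond. The changed group stands on none of the reacting atoms and next to none of them: it is attached to the carbonyl carbon, two bonds from C7. The furan ring is joined through the ring carbon adjacent to its oxygen. Each product is a saturated five-membered ring of O1, S5, C3, C6 and C7, with the methyl group on C3 and the ketone on C7.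

Which barrier is the lower is said only for gaps over 1.0 kcal/mol; each structure is the one optimised at B3LYP-D3(BJ)/def2-SVP, whatever the level of its energy; the barriers are told in electronic energy, in the gas phase; for either member a barrier is the height above the separated molecules.

The 2-furyl member comes to a barrier of 3.2 kcal/mol at B3LYP-D3(BJ)/def2-SVP, the isopropyl member to one of 2.1 kcal/mol: the two lie 1.1 kcal/mol apart, and the isopropyl member has the lower barrier.

At ωB97M-V/def2-TZVP the barrier is 14.6 kcal/mol for the 2-furyl member and 13.7 kcal/mol for the isopropyl member: 0.9 kcal/mol apart, and so too close to call.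

Set against B3LYP-D3(BJ)/def2-SVP, ωB97M-V/def2-TZVP moves the 2-furyl member's barrier by +11.4 kcal/mol and the isopropyl member's by +11.6 kcal/mol; with its sign, as the isopropyl member's barrier less the 2-furyl member's, the gap reads -1.1 kcal/mol and then -0.9 kcal/mol: a move of 0.2 kcal/mol.

Over 436 counted pairs, made of 356 reactions of this class, barriers move by 11.6 kcal/mol in the median, gaps by 0.7 kcal/mol, each taken without its sign; in eight of ten pairs the gap moves by 1.1 kcal/mol at most; counted over the 297 pairs whose gap is called at B3LYP-D3(BJ)/def2-SVP: the same order at ωB97M-V/def2-TZVP in 249, the other order in none, too close to call in 48; the count holds this pair too.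

With a further pair of the class in view, the gap at ωB97M-V/def2-TZVP is estimated as the gap at B3LYP-D3(BJ)/def2-SVP, plus or minus 1.1 kcal/mol in eight cases of ten; the barriers themselves move at least twice as far: 11.6 kcal/mol in the median against 0.7 kcal/mol; these numbers leave aside how near either level comes to the truth.

Here the gap moves by 0.2 kcal/mol and so lies within the 1.1 kcal/mol that eight of ten keep; and the order that is called at B3LYP-D3(BJ)/def2-SVP cannot be called at ωB97M-V/def2-TZVP.

How often such an estimate holds was counted on some computed cases of the class; for further cases it may hold less often.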